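The allyl member is `C=CC[N:8]=[N+:3]=[N-:4].FC(F)(F)C[C:5]#[CH:9]>>C=CC[n:8]1[n:3][n:4][cH:9][c:5]1CC(F)(F)F`, and the vinyl member is `C=C[N:8]=[N+:3]=[N-:4].FC(F)(F)C[C:5]#[CH:9]>>C=C[n:8]1[n:3][n:4][cH:9][c:5]1CC(F)(F)F`. Each of the two reactions drawn here, read from left to right, is a 1,3-dipolar cycloaddition of an azide to an alkyne.

The two members differ in one group, the substituent on N8 of the azide: in the allyl member a methylene stands between N8 and the carbon-carbon double bond, and in the vinyl member a carbon of that double bond is bonded directly to N8. The azide of each member is a chain of three nitrogen atoms, N8, N3 and N4, with the substituent on N8 and N4 at the free end. The partner in both is the same terminal alkyne, whose C9 carries a hydrogen and whose C5 carries a methylene bearing a trifluoromethyl group. Two bonds form in both reactions, N8-C5 and N4-C9, and no bond is drawn as breaking. The changed group sits on N8, one of the atoms at which a new bond forms, and its carbon-carbon double bond is drawn intact in both products. Each product is a triazole, a five-membered ring of three nitrogen atoms and two carbon atoms. In that ring N8 and C5 are neighbours, N8 bearing the allyl or the vinyl group and C5 the methylene with its trifluoromethyl group, and C9 keeps its hydrogen.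

A gap is called only where it is larger than 1.0 kcal/mol; the energies at both levels rest on the geometries optimised at B3LYP-D3(BJ)/def2-SVP; the kind of energy and the medium stay the same throughout: electronic energy, in the gas phase; a barrier means, for both members, the height above the separated molecules. At M06-2X/def2-TZVP the barrier is 20.5 kcal/mol for the allyl member and 22.7 kcal/mol for the vinyl member: the allyl member has the lower barrier, by 2.2 kcal/mol. At ωB97M-V/def2-TZVP one finds a barrier of 18.3 kcal/mol for the allyl member and of 20.2 kcal/mol for the vinyl member; the gap is 1.9 kcal/mol, and the lower barrier is the allyl member's. With the change of level the allyl member's barrier moves by -2.2 kcal/mol and the vinyl member's by -2.5 kcal/mol; with its sign, as the vinyl member's barrier less the allyl member's, the gap reads +2.2 kcal/mol and then +1.9 kcal/mol: a move of 0.3 kcal/mol. With 420 pairs of 327 reactions of this class counted, the same change of level moves a barrier by 2.6 kcal/mol in the median and a pair's gap by 0.1 kcal/mol, sizes without sign; eight of ten gaps move by 0.3 kcal/mol or less; among the 229 pairs with a called gap at M06-2X/def2-TZVP the order is the same at ωB97M-V/def2-TZVP for 217, the other way round for none and too close to call for 12; the count takes in this pair too. As for a further pair of this class, take the gap at M06-2X/def2-TZVP as the estimate of the gap at ωB97M-V/def2-TZVP, usually to within 0.3 kcal/mol; the barriers themselves move at least twice as far: 2.6 kcal/mol in the median against 0.1 kcal/mol; none of these numbers says how accurate either level is. This pair's own move of the gap, 0.3 kcal/mol, lies within the 0.3 kcal/mol that covers eight cases of ten; the pair's order holds: the allyl member has the lower barrier at M06-2X/def2-TZVP and at ωB97M-V/def2-TZVP.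

How often such an estimate holds was counted on some computed cases of the class; for further cases it may hold less often.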